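`C/[CH:5]=[N+:1](/C)[O-:8].C[C:4](C(F)(F)F)=[CH2:7]`

The ring of atoms in which the bonds change has five members, C5, N1 and O8 from one molecule and C4 and C7 from the other, in the reaction as drawn: `C/[CH:5]=[N+:1](/C)[O-:8].C[C:4](C(F)(F)F)=[CH2:7]>>C[C@H:5]1[N:1](C)[O:8][CH2:7][C@:4]1(C)C(F)(F)F`. The step drawn here, read from left to right, is a 1,3-dipolar cycloaddition of a nitrone to an alkene.

Take the drawing atom by atom. C5 carries a methyl group and one hydrogen and is doubly bonded to N1, which carries a second methyl group and the formally negative O8. C4 carries a methyl group and a trifluoromethyl group, and C7 is the methylene end doubly bonded to it. C5-C4 forms, and O8-C7 forms. C5-N1 drops to a single bond, and C4-C7 drops to a single bond. The saddle point treated here is the exo one, with methyl as the reference group on the alkene.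

How high is the climb to that saddle point? When a chemist asks for the barrier, which number is meant, and how far apart do the candidates stand? Every number in what comes next belongs to this one saddle point. Only the bookkeeping changes.

To begin with the plainest count, unless the sentence names something else, read every energy as electronic energy at ωB97M-V/def2-TZVP on geometries from B3LYP-D3(BJ)/def2-SVP in the gas phase and every barrier as measured from the separated molecules. The calculation gives the pair a 15.5 kcal/mol barrier at ωB97M-V/def2-TZVP//B3LYP-D3(BJ)/def2-SVP in the gas phase, in electronic energy, above the separated molecules.

Zero-point energy is the next entry on the bill. With that entry in place, the saddle point stands at a 17.4 kcal/mol barrier at ωB97M-V/def2-TZVP//B3LYP-D3(BJ)/def2-SVP in the gas phase, in electronic energy with zero-point energy, above the separated molecules. Going from electronic energy to electronic energy with zero-point energy at B3LYP-D3(BJ)/def2-SVP in the gas phase raises the barrier, counted from the separated molecules, by 1.9 kcal/mol.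

The enthalpy of activation is the heat content of the saddle point minus the heat content of the separated molecules. For this pair the computed value is a 16.5 kcal/mol barrier at ωB97M-V/def2-TZVP//B3LYP-D3(BJ)/def2-SVP in the gas phase, in enthalpy, above the separated molecules. Going from electronic energy to enthalpy at B3LYP-D3(BJ)/def2-SVP in the gas phase moves the barrier, counted from the separated molecules, by 1.0 kcal/mol: the two values count as about the same.

What happens once the count moves on to free energy? With harmonic modes, the climb comes out as a 31.6 kcal/mol barrier at ωB97M-V/def2-TZVP//B3LYP-D3(BJ)/def2-SVP in the gas phase, in free energy (harmonic, 1 atm), above the separated molecules. Going from electronic energy to free energy (harmonic, 1 atm) at B3LYP-D3(BJ)/def2-SVP in the gas phase raises the barrier, counted from the separated molecules, by 16.1 kcal/mol.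

The low-mode treatment turns that entry into a 31.7 kcal/mol barrier at ωB97M-V/def2-TZVP//B3LYP-D3(BJ)/def2-SVP in the gas phase, in free energy (low modes after Grimme, 1 atm), above the separated molecules.

The standard state is the last choice on the bill. Changing it brings in a 29.7 kcal/mol barrier at ωB97M-V/def2-TZVP//B3LYP-D3(BJ)/def2-SVP in the gas phase, in free energy (harmonic, 1 M), above the separated molecules. Going from electronic energy to free energy (harmonic, 1 M) at B3LYP-D3(BJ)/def2-SVP in the gas phase raises the barrier, counted from the separated molecules, by 14.2 kcal/mol. Its partner with the low-mode treatment is a 29.8 kcal/mol barrier at ωB97M-V/def2-TZVP//B3LYP-D3(BJ)/def2-SVP in the gas phase, in free energy (low modes after Grimme, 1 M), above the separated molecules.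

Where does the step lead? The product is `C[C@H:5]1[N:1](C)[O:8][CH2:7][C@:4]1(C)C(F)(F)F`, with C5, N1, O8, C7 and C4 now joined in a closed ring.

The step has a -23.8 kcal/mol reaction energy at ωB97M-V/def2-TZVP//B3LYP-D3(BJ)/def2-SVP in the gas phase, in electronic energy, between the minima at the two ends of the path. The geometry method gives a -17.9 kcal/mol reaction energy at B3LYP-D3(BJ)/def2-SVP in the gas phase, in electronic energy, between the minima at the two ends of the path.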